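The bonds to break in `C[Si](C)(C)C[C:8]1=[C:6](C#N)[C@H:3]2O[C@@H:5]1[CH:1]=[CH:7]2>>C[Si](C)(C)C[c:8]1[c:6](C#N)[cH:3]o[cH:5]1.[CH:7]#[CH:1]` are C3-C7 and C5-C1, and you will find none that has to form. What do you have on the left? Walk round the reactant atom by atom. C8 carries the trimethylsilylmethyl group and is double-bonded to C6, and C6 carries the cyano group. C6 is joined to C3, C8 is joined to C5, and C3 and C5 are both bonded to one oxygen atom, so C3, C6, C8, C5 and that oxygen make a five-membered ring. C3 and C5 are linked a second way as well: C3 to C7, C7 double-bonded to C1, C1 to C5. Leave the oxygen out and the carbons C3, C6, C8, C5, C1 and C7 make a six-membered ring, with the oxygen bridging it.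

Now, what leaves? Cut C3-C7 and C5-C1 and the pair C7 and C1 comes free, each carbon with its one hydrogen: that is acetylene, `C#C`. And what remains? The five-membered ring of C3, C6, C8, C5 and the oxygen. C3-C6 rises to a double bond, C8-C5 rises to a double bond, and C6-C8 drops to a single bond. You now have the furan `C[Si](C)(C)Cc1cocc1C#N`.

Check the bookkeeping yourself. Three electron pairs take part. On the left they are the pairs of C3-C7 and C5-C1 and the second bond of C6-C8. On the right they are the second bonds of C3-C6 and C8-C5 and the third bond of C1-C7. What of the substituents? The cyano group and the trimethylsilylmethyl group stay on their carbons and stand on neighbouring positions of the furan, while C3 and C5 keep their hydrogens and flank the oxygen.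

So how high is the barrier to this fragmentation?

No structure was relaxed in a solvent: each number there rests on single points at the gas-phase geometries and is set against the gas phase; energies are electronic, at B3LYP-D3(BJ)/def2-SVP, the barrier counted from the minimum at the reactant end of the path; 0.5 kcal/mol or less counts as about the same. For this saddle point the calculation gives a barrier of 40.1 kcal/mol in the gas phase. In acetonitrile the conductor-like model raises the barrier by 0.5 kcal/mol and SMD raises it by 1.7 kcal/mol: the first counts as about the same as in the gas phase. In toluene the conductor-like model raises the barrier by 0.2 kcal/mol and SMD raises it by 1.7 kcal/mol: the first counts as about the same as in the gas phase. Between the two solvents in the conductor-like model the barrier differs by 0.3 kcal/mol, which counts as about the same. The charges are IAO charges. The labelled atoms are, as drawn, the carbons C1, C3, C5, C6, C7 and C8: at them C3-C7 and C5-C1 break, C3-C6 and C8-C5 rise to double bonds, C1-C7 rises to a triple bond, and C6-C8 drops to a single bond. Signs aside, the labelled atoms bear about as much charge at the transition state as at the reactant end of the path. In every 100 steps computed alike whose labelled atoms bear about as much charge, signs aside, at the transition state, acetonitrile in the conductor-like model lowers the barrier in 46, raises it in 18 and leaves it about the same in 36: this step belongs to the 36 with about the same barrier; in SMD acetonitrile raises this step's barrier.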